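`C[C:3]#[N+:7][N-:8][CH:5]=[O:9]`

You want the bonds that have to be made and broken, and you can read them from C3-O9, C5-O9, N8-C5 and C3-N7 in this reaction: `C[C:3]#[N+:7][N-:8][CH:5]=[O:9]>>C[c:3]1[n:7][n:8][cH:5][o:9]1`. As drawn, from left to right, this step is a ring closure of an N-acyl nitrile imine to a 1,3,4-oxadiazole. What does the left side look like? It is an open chain. C3 carries a methyl group and is tied to N7 by a triple bond. N7 bears a formal positive charge, and its neighbour N8 bears a formal negative charge. N8 carries the formyl group: that is C5, with one hydrogen on it and a double bond to O9.

Which atoms have to meet? Look at the two ends of the chain that starts at C3 and runs through N7, N8 and C5 to O9. C3-O9 forms, and it is the one new bond of the step. Does any bond break as drawn? None does. What you have instead are three bonds that change their order. C5-O9 drops to a single bond. N8-C5, a single bond on the left, rises to a double bond. C3-N7 drops from a triple to a double bond.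

And the right side? It holds a new five-membered ring with two nitrogens and one oxygen in it, and neither nitrogen bears a formal charge any more. O9 now links C3 and C5, C3 still bears its methyl group, and C5 still bears its hydrogen.

The geometries come from B3LYP-D3(BJ)/def2-SVP; the barriers, electronic energies in the gas phase, count from the reactant at its lowest located minimum. Between M06-2X/def2-TZVP and ωB97M-V/def2-TZVP this step's barrier moves by -3.1 kcal/mol: from 7.8 kcal/mol to 4.7 kcal/mol. For that change the class's median is -3.2 kcal/mol over 97 steps computed alike; eight of ten lie between -3.4 kcal/mol and -3.1 kcal/mol; this step lies at the upper edge of that span. Add the class's median to a barrier at M06-2X/def2-TZVP: in eight of ten or more of these steps the sum lay within 0.2 kcal/mol of the barrier at ωB97M-V/def2-TZVP; on a next step of the class allow for as much. This step's own sum, 4.6 kcal/mol, misses its barrier at ωB97M-V/def2-TZVP by 0.1 kcal/mol: within the allowance; without the median added the miss is 3.1 kcal/mol; this step is itself among the 97 steps counted.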